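`O[C:6]([C:1]1([CH2:2][CH2:3][N:5]([c:10]2c3c(n(c(n3)-c3ccccc3Cl)-c3ccc(Cl)cc3)nc[n:7]2)[CH2:9][CH2:4]1)[NH2:8])=O`

An amino group, through N8, and a carboxylic acid, through C6, share C1 of a piperidine, and that carbon carries no hydrogen. Across the ring, N5 is bonded to C10, a carbon of a purine core, and N7 of the pyrimidine half sits beside C10. The imidazole half of that core holds an ortho-chlorophenyl ring on carbon and a para-chlorophenyl ring on nitrogen. Here is the molecule: `O[C:6]([C:1]1([CH2:2][CH2:3][N:5]([c:10]2c3c(n(c(n3)-c3ccccc3Cl)-c3ccc(Cl)cc3)nc[n:7]2)[CH2:9][CH2:4]1)[NH2:8])=O`

No bond forms or breaks: this is a piperidine ring moving out of its chair.

The atoms that fold are C4, C9, N5, C3, C2 and C1, which is the whole piperidine. C2, C3, C4 and C9 are plain methylene carbons, and they join the substituted ends of the ring, C1 and N5.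

The source of both geometries and energies is OrbMol v2, which is a neural network potential.

The drawing leaves several things open. Which way do the amino group and the acid stand on C1, and is that chair the lower one? Does N5 stay planar or turn pyramidal as the ring folds? Does the purine core tilt on its link to N5? How deep does the ring pucker along the way? What does leaving the chair cost?

Start with C1. The chair is the one in which N8 on C1 is axial and C6 on C1 is equatorial. Whether this chair is the lower of the two was not computed. The ring begins as a chair and ends as a boat-like form.

Now look at N5, whose neighbours are C3, C9 and C10. At the saddle point the sum of the three bond angles at N5 comes to 360°; it is about 355° in the chair and about 360° in the boat-like form. Step back to the whole ring. The ring's puckering amplitude moves from 0.58 Å through 0.60 Å at the transition state to 0.73 Å. Then go back to the aromatic core. The tilt about N5-C10, counted from flat, is about 5° at the saddle point.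

That leaves the energies.

The zero is the starting minimum, with gas-phase electronic energy.

The path out of the chair climbs over an 8.6 kcal/mol barrier.

The path was traced from one initial conformer.

The step ends 5.0 kcal/mol above its start. The boat-like form sits behind a barrier of 3.6 kcal/mol for the way back.

The potential imitates ωB97M-V with def2-TZVPD.

Keep the amino group and the acid on C1 in view when you draw analogues of this ring.

The inverted chair lies beyond this step and was left out.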